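`C[C:7](=[S:8])[O:3][c:5]1ccccc1-c1ccc(F)cc1`

How much does the barrier of this step depend on the level of theory?

Let us start with the drawing. C5, a ring carbon, carries O3, and the ring carbon beside it carries a second benzene ring with a fluorine atom on it. O3 leads on to C7, which bears a methyl group and S8. Here is the whole step: `C[C:7](=[S:8])[O:3][c:5]1ccccc1-c1ccc(F)cc1>>C[C:7]([S:8][c:5]1ccccc1-c1ccc(F)cc1)=[O:3]`. Reading across the arrow, C5-S8 forms and C5-O3 breaks. O3-C7 rises to a double bond, and C7-S8 drops to a single bond.

The step drawn here, read from left to right, is a 1,3 shift of an aryl group from oxygen to sulfur in O-aryl thiono compounds.

The saddle point and the minima on both sides were optimised at B3LYP-D3(BJ)/def2-SVP, and each other level is a single point on those structures. That leaves three open questions. How high is the saddle point at the level that found it? What do the two single-point levels give? How far does each stand from the first number?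

The setting, unless another is named: electronic energy, B3LYP-D3(BJ)/def2-SVP, the gas phase, with a barrier measured from the reactant at its lowest located minimum.

For the level that found the structures, the calculation gives a 42.1 kcal/mol barrier in electronic energy above the reactant at its lowest located minimum at B3LYP-D3(BJ)/def2-SVP in the gas phase. Keeping the basis set and changing the functional, we arrive at a 43.2 kcal/mol barrier in electronic energy above the reactant at its lowest located minimum at PBE0-D3(BJ)/def2-SVP//B3LYP-D3(BJ)/def2-SVP in the gas phase. The remaining single point brings a 47.2 kcal/mol barrier in electronic energy above the reactant at its lowest located minimum at M06-2X/def2-TZVP//B3LYP-D3(BJ)/def2-SVP in the gas phase.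

Now the far end of the path: where does the product stand against the reactant? The optimised minima have a reaction energy of -10.0 kcal/mol in electronic energy between the reactant and the product, each at its lowest located minimum at B3LYP-D3(BJ)/def2-SVP in the gas phase. The first single point on them gives a reaction energy of -10.2 kcal/mol in electronic energy between the reactant and the product, each at its lowest located minimum at PBE0-D3(BJ)/def2-SVP//B3LYP-D3(BJ)/def2-SVP in the gas phase. The second one gives a reaction energy of -9.6 kcal/mol in electronic energy between the reactant and the product, each at its lowest located minimum at M06-2X/def2-TZVP//B3LYP-D3(BJ)/def2-SVP in the gas phase.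

That brings us back to your question, with the barriers set side by side in the same order. In electronic energy in the gas phase, the change from B3LYP-D3(BJ)/def2-SVP to PBE0-D3(BJ)/def2-SVP//B3LYP-D3(BJ)/def2-SVP raises the barrier, counted from the reactant at its lowest located minimum, by 1.1 kcal/mol. For the remaining single point, in electronic energy in the gas phase, the change from B3LYP-D3(BJ)/def2-SVP to M06-2X/def2-TZVP//B3LYP-D3(BJ)/def2-SVP raises the barrier, counted from the reactant at its lowest located minimum, by 5.1 kcal/mol.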